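`C[C:1](C)=[N+:9]=[N-:6].C/[CH:5]=[CH:8]/C=O`

Student: If a paper quotes one barrier for this cycloaddition, how far does that number depend on the level at which it was evaluated?

Tutor: Begin with the ring of atoms in which the bonds change. At the saddle point the reacting atoms C1, N9, N6, C8 and C5 form a ring of five atoms, and the aldehyde's carbonyl group is s-cis to the reacting C5-C8 double bond. Three of them come from the diazo compound `C[C:1](C)=[N+:9]=[N-:6]`, where C1 carries two methyl groups and N9 links it to the terminal N6. The other two come from the enal `C/[CH:5]=[CH:8]/C=O`, where C5 bears a methyl group and C8 bears the aldehyde group. Two bonds form: C1-C5 is a new bond between carbons, and N6-C8 is a new bond between nitrogen and carbon. As drawn, C1-N9 drops to a single bond. The same holds on the alkene side, where C5-C8 drops to a single bond. The product is `C[C:1]1(C)[N:9]=[N:6][C@H:8](C=O)[C@H:5]1C`, a ring with the aldehyde group and the methyl group on neighbouring carbons.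

Now to the energies, and here a convention is needed: the level is B3LYP-D3(BJ)/def2-SVP in the gas phase and the energies are given in electronic energy, unless something else is named; a barrier is counted from the separated molecules. The saddle point and the minima on both sides were optimised there; each other level is a single point on those structures. Three questions are open. How high is the barrier at each level? What does each level give for the reaction energy? How does each barrier stand against that of the geometry's own level?

Taking the barriers level by level, on the geometries optimised at B3LYP-D3(BJ)/def2-SVP, the saddle point's and those of the minima on both sides, the barrier in electronic energy above the separated molecules in the gas phase comes to 3.3 kcal/mol at B3LYP-D3(BJ)/def2-SVP, 2.7 kcal/mol at B3LYP-D3(BJ)/6-31G(d), 6.7 kcal/mol at B3LYP-D3(BJ)/def2-TZVP, 4.9 kcal/mol at M06-2X/6-31G(d), 5.4 kcal/mol at PBE0-D3(BJ)/def2-TZVP and 6.1 kcal/mol at ωB97X-D/def2-SVP.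

The reaction energies come next, in the same order. The geometry's own level yields a -29.8 kcal/mol reaction energy in electronic energy between the separate, relaxed molecules of the two sides at B3LYP-D3(BJ)/def2-SVP in the gas phase. With the next basis set the result is a -32.2 kcal/mol reaction energy in electronic energy between the separate, relaxed molecules of the two sides at B3LYP-D3(BJ)/6-31G(d)//B3LYP-D3(BJ)/def2-SVP in the gas phase. The third of this family has a -25.0 kcal/mol reaction energy in electronic energy between the separate, relaxed molecules of the two sides at B3LYP-D3(BJ)/def2-TZVP//B3LYP-D3(BJ)/def2-SVP in the gas phase. Then comes a -40.0 kcal/mol reaction energy in electronic energy between the separate, relaxed molecules of the two sides at M06-2X/6-31G(d)//B3LYP-D3(BJ)/def2-SVP in the gas phase. After it stands a -34.9 kcal/mol reaction energy in electronic energy between the separate, relaxed molecules of the two sides at PBE0-D3(BJ)/def2-TZVP//B3LYP-D3(BJ)/def2-SVP in the gas phase. The list closes with a -38.0 kcal/mol reaction energy in electronic energy between the separate, relaxed molecules of the two sides at ωB97X-D/def2-SVP//B3LYP-D3(BJ)/def2-SVP in the gas phase.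

That leaves the third question, the shifts of the barrier, again in this order. In electronic energy in the gas phase, the change from B3LYP-D3(BJ)/def2-SVP to B3LYP-D3(BJ)/6-31G(d)//B3LYP-D3(BJ)/def2-SVP moves the barrier, counted from the separated molecules, by 0.6 kcal/mol, which counts as about the same. In electronic energy in the gas phase, the change from B3LYP-D3(BJ)/def2-SVP to B3LYP-D3(BJ)/def2-TZVP//B3LYP-D3(BJ)/def2-SVP raises the barrier, counted from the separated molecules, by 3.4 kcal/mol. In electronic energy in the gas phase, the change from B3LYP-D3(BJ)/def2-SVP to M06-2X/6-31G(d)//B3LYP-D3(BJ)/def2-SVP raises the barrier, counted from the separated molecules, by 1.6 kcal/mol. In electronic energy in the gas phase, the change from B3LYP-D3(BJ)/def2-SVP to PBE0-D3(BJ)/def2-TZVP//B3LYP-D3(BJ)/def2-SVP raises the barrier, counted from the separated molecules, by 2.1 kcal/mol. In electronic energy in the gas phase, the change from B3LYP-D3(BJ)/def2-SVP to ωB97X-D/def2-SVP//B3LYP-D3(BJ)/def2-SVP raises the barrier, counted from the separated molecules, by 2.8 kcal/mol.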